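The forecaster could see the two drawn structures, the list of bonds that change, the method and the medium; it had no energy, no geometry and no bond order of the calculation. The reaction is `N/N=[CH:4]/[C:7](=[C:9]=[O:6])[NH2:3]>>N/N=[CH:4]/[C:9](=[O:6])[C-:7]=[NH2+:3]`. In the reactant `N/N=[CH:4]/[C:7](=[C:9]=[O:6])[NH2:3]` the carbon C7 carries three neighbours: the amino nitrogen N3, the ketene carbon C9 and the hydrazone carbon C4. In the product `N/N=[CH:4]/[C:9](=[O:6])[C-:7]=[NH2+:3]` the carbon C4 is attached to C9, which bears the oxygen O6. The bond C4-C9 forms and the bond C7-C4 breaks. C7 keeps only two neighbours, N3 and C9, and is drawn with a negative formal charge next to a positive one on N3. The three atoms C4, C7 and C9 make up the ring of the transition state.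

The forecaster reasoned that the step is a shift of C4 from one carbon of the ketene unit to the next. The forecaster pictured the product as an aminocarbene with an acyl group, written with separated charges. It reasoned that the amino group would make this carbene tolerable, and that the hydrazone on the migrating carbon could help in the bridged arrangement. The forecaster judged that the ketene would still be the more comfortable molecule, so that the step should cost energy. From this the forecaster inferred a late transition state, and it expected a barrier lying above the energy cost of the step. The forecaster concluded that in such a late structure the forming bond should already be close to a stretched single bond. The breaking bond was expected to be elongated yet still present.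

Geometry comes first. The calculation gives C7-C4 measuring 1.47 Å at the reactant end of the path and C4-C9 measuring 1.48 Å at the product end of the path, the two ordinary values between which the migrating carbon travels. At the saddle point the calculation gives 1.68 Å for C4-C9 and 1.85 Å for C7-C4 at the transition state. On how the path runs, the path runs in one stage, and along the path C4-C9 and C7-C4 change together.

The bonding at the bridged structure needs a definition: by bond order is meant the Wiberg bond order in the IAO basis, by charge the IAO charge, at B3LYP-D3(BJ)/def2-SVP. The calculation then gives C4-C9 with a bond order of 0.60 at the transition state and C7-C4 with a bond order of 0.45. Around the three-membered ring it finds C7-N3 with a bond order of 1.31, C7-C9 with a bond order of 1.48 and C9-O6 with a bond order of 1.75. As a measure of position, the two forming and breaking bonds have made 58% of their change in bond order on average. The calculation also yields a synchronicity of 0.99 at the transition state.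

For the energies a convention is set: energies are given in electronic energy at ωB97M-V/def2-TZVP//B3LYP-D3(BJ)/def2-SVP in the gas phase, unless something else is named, and a barrier is counted from the minimum at the reactant end of the path. The calculation gives a reaction energy of 19.5 kcal/mol in electronic energy between the minima at the two ends of the path at ωB97M-V/def2-TZVP//B3LYP-D3(BJ)/def2-SVP in the gas phase. The climb to the bridged structure comes out as a 47.2 kcal/mol barrier in electronic energy above the minimum at the reactant end of the path at ωB97M-V/def2-TZVP//B3LYP-D3(BJ)/def2-SVP in the gas phase.

The verdicts go item by item. On the new bond, the blind forecast of 1.70 Å for C4-C9 at the transition state came out 0.02 Å too long, which counts as a hit. On the bond that is given up, the forecast of 1.95 Å for C7-C4 came out 0.10 Å too long, which counts as a hit. On the place of the saddle point along the path, the blind forecast that the transition state would be late does not hold: the transition state is central. On the energy, the blind forecast of 38.0 kcal/mol for the barrier in electronic energy above the minimum at the reactant end of the path at ωB97M-V/def2-TZVP//B3LYP-D3(BJ)/def2-SVP in the gas phase came out 9.2 kcal/mol too low.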